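The forecaster's first thought on seeing `[H]/N=[C:1](/C)[NH2:6]` and `C=[CH:3][N:2](N)N` was that two carbon-nitrogen bonds would have to swap partners inside one small ring. Before going on, the bookkeeping from the drawn structures. In the reactants C1 carries the amino nitrogen N6, and the vinyl carbon C3 carries N2, the nitrogen with two amino groups on it. In the products `[H]/N=[C:1](\C)[N:2](N)N` and `C=[CH:3][NH2:6]` the nitrogens have changed places. C1-N2 forms and N6-C3 forms, while C1-N6 breaks and N2-C3 breaks. The reacting atoms C1, N2, C3 and N6 make a ring of four atoms at the transition state.

Now the reasoning, kept short. The forecaster argued that both old bonds would need stretching before the new ones paid anything back, and it expected the barrier to sit above ordinary thermal values. Some relief was expected from the lone pairs on N2 and N6, which the forecaster thought could attack the two carbon centres. The forecaster pictured C1 as an electrophilic carbon that could become roughly tetrahedral and carry both nitrogens at once. The two changing bonds at C1 should then be only moderately stretched, and the forecaster guessed that they would have similar lengths. The forecaster judged C3 a poor electrophile, so the exchange at that carbon was expected to be the costly part. The forecaster assumed that the two sides would lie close in energy, and from that it expected a central transition state.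

The saddle point and the energies are the RGD1 data set's: electronic energies at B3LYP-D3/TZVP in the gas phase, each side as the set optimised it, each molecule on its own. The set assigned the saddle point to this reaction with a trained classifier and reports no path followed from it at a DFT level. Bond orders (Wiberg, IAO basis) and IAO charges are ours, at B3LYP-D3(BJ)/def2-SVP on the set's geometries.

Geometry comes before energies in these notes. At the amidine carbon, the optimised saddle point has C1-N2 measuring 2.00 Å at the transition state. On that forming bond: the forecast of 1.60 Å for C1-N2 came out 0.40 Å too short. Its partner at the same carbon is the bond to the amino nitrogen, and the structure shows C1-N6 measuring 1.53 Å. The forecast of 1.58 Å for C1-N6 came out 0.05 Å too long, which counts as a hit. For my own reference, the two bonds at the vinyl carbon: the saddle point shows N6-C3 measuring 1.52 Å and N2-C3 measuring 1.84 Å.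

Lengths alone do not tell me what share of its change each bond has made, and the bond orders cover that. At C1: C1-N2 has made 30% of its change in bond order, and C1-N6 has made 27% of its change in bond order. At C3: N6-C3 has made 75% of its change in bond order, and N2-C3 has made 57% of its change in bond order. Worth noting for the two ends of the ring: at the transition state, C1-N2 and C1-N6 are about equally far along, and N6-C3 is further along than C1-N2 at the transition state. Over the whole ring, on average the four forming and breaking bonds stand at 47% of their change in bond order at the transition state. The same analysis comes with a synchronicity of 0.74 at the transition state. As to where the saddle point sits between the two sides, the blind forecast that the transition state would be central holds: this is a central transition state.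

Energies to finish. Comparing the two sides, the calculation finds a reaction energy of 2.3 kcal/mol. For the back reaction there is a reverse barrier of 61.2 kcal/mol above the separate products. In the forward direction the computed structure stands at a barrier of 63.5 kcal/mol above the separate reactants. For the height of that climb, the blind forecast of 80.0 kcal/mol for the barrier came out 16.5 kcal/mol too high.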